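`C[N:1](C)[C:3][CH2:4]Oc1ccccc1`

The bonds that have to be made and broken, H4-C3 and H4-C4, stand in this reaction: `C[N:1](C)[C:3][CH2:4]Oc1ccccc1>>C[N:1](C)/[CH:3]=[CH:4]\Oc1ccccc1`. As drawn, from left to right, this step is a 1,2-shift of hydrogen in a singlet carbene.

The reactant is `C[N:1](C)[C:3][CH2:4]Oc1ccccc1`, and its reacting atoms are neighbours on a chain of two carbons. C3 is the carbene carbon: as drawn it carries two bonds, one to N1 and one to C4, and it bears no hydrogen. N1 is the nitrogen of a dimethylamino group, with two methyl groups beside its bond to C3. C4 is a methylene carbon. It bears H4, another hydrogen that stays where it is, and the oxygen of a phenoxy group. The phenyl ring stands one atom away from C4, beyond that oxygen, and is drawn the same on both sides of the arrow.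

H4 travels from C4 to the neighbouring C3. H4-C4 breaks and H4-C3 forms in the same step. The heavy atoms keep their sequence: the two methyl groups on N1, then C3, C4, the oxygen and the phenyl ring. N1-C3 is drawn as a single bond on both sides of the arrow.

The product is `C[N:1](C)/[CH:3]=[CH:4]\Oc1ccccc1`. What is new in it is the double bond between the two carbons, as C4-C3 rises to a double bond. C3 now bears the former H4 beside N1, and C4 keeps one hydrogen and the phenoxy oxygen. The drawing places N1 and that oxygen on the same side of the new double bond.

Both barriers are electronic energies in the gas phase, counted from the reactant at its lowest located minimum, on geometries from B3LYP-D3(BJ)/def2-SVP. 26.2 kcal/mol at B3LYP-D3(BJ)/def2-SVP, 28.4 kcal/mol at ωB97M-V/def2-TZVP: this step's barrier moves by +2.2 kcal/mol between the two. In its class, 117 steps computed alike, the same change comes to +0.8 kcal/mol in the median and to between -0.7 kcal/mol and +2.2 kcal/mol in eight of ten: this step lies at the upper edge of that span. What to allow for on a next step of this class computed alike: 1.5 kcal/mol around the barrier at B3LYP-D3(BJ)/def2-SVP with the class's median added, as in eight of ten or more of these steps. This step's own sum, 27.0 kcal/mol, misses its barrier at ωB97M-V/def2-TZVP by 1.4 kcal/mol: within the allowance; taken as it is, the barrier at B3LYP-D3(BJ)/def2-SVP misses that at ωB97M-V/def2-TZVP by 2.2 kcal/mol; this step is itself among the 117 steps counted.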